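`C[N+:6](=[CH2:3])[CH2-:2].COC(=O)O[CH:5]=[C:1](C)C`

Let us take one position, the group on C5, and try four things there: methoxycarbonyloxy, ethoxy, methoxymethyl and ethyl. We draw the methoxycarbonyloxy member on the board as `C[N+:6](=[CH2:3])[CH2-:2].COC(=O)O[CH:5]=[C:1](C)C>>COC(=O)O[C@@H:5]1[CH2:3][N:6](C)[CH2:2][C:1]1(C)C`.

The dipole stays the same throughout, `[CH2:3]=[N+:6]([CH2-:2])C`. N6 stands in the middle with its methyl group and its formal positive charge, C3 is doubly bonded to N6, and C2 carries the formal negative charge. The alkene partner changes from member to member: `COC(=O)O[CH:5]=[C:1](C)C`, `CCO[CH:5]=[C:1](C)C`, `COC[CH:5]=[C:1](C)C` and `CC[CH:5]=[C:1](C)C`. In each of them C1 bears two methyl groups, and C5 bears one hydrogen and the group we vary.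

What do all four share? Two bonds form, C3-C5 and C2-C1. C3-N6 drops to a single bond, and so does C5-C1. The reacting atoms C1, C2, N6, C3 and C5 make a ring of five atoms at the transition state. That ring stays in the product, drawn for the first member as `COC(=O)O[C@@H]1CN(C)CC1(C)C`, with one nitrogen and four carbons in it.

Where does the difference sit? Directly on a reacting atom, the carbon that C3 reaches, while C1 looks alike in all four. As drawn, the members fall into two pairs. In the methoxycarbonyloxy and ethoxy members an oxygen is bonded to C5; in the first that oxygen carries a carbonyl group, in the second an ethyl group. In the methoxymethyl and ethyl members a carbon is bonded to C5. The methoxymethyl member has a methylene between C5 and its oxygen, and the ethyl member has a plain chain of two carbons.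

So we have three questions on the board. How high is the barrier in each member? Which other quantity changes along with it? And how far have the two new bonds come at the transition state?

Before we write an energy down, one convention: unless the sentence names something else, read every energy as electronic energy at ωB97M-V/def2-TZVP on geometries from B3LYP-D3(BJ)/def2-SVP in the gas phase and every barrier as measured from the separated molecules. Each member's transition state is the endo one; the exo paths are not compared here. We put the four members in a column, in rising order of the barrier in electronic energy above the separated molecules at ωB97M-V/def2-TZVP//B3LYP-D3(BJ)/def2-SVP in the gas phase: the methoxycarbonyloxy member, 1.7 kcal/mol, and the methoxymethyl member, 2.0 kcal/mol, about the same; the ethyl member, 3.8 kcal/mol; the ethoxy member, 5.1 kcal/mol. Across the series the calculation finds a range of 3.4 kcal/mol between the lowest and the highest value of the barrier in electronic energy above the separated molecules at ωB97M-V/def2-TZVP//B3LYP-D3(BJ)/def2-SVP in the gas phase in the series.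

Next we look at the far side of the step, the product against the separate molecules. For the first member we write down a reaction energy of -74.1 kcal/mol in electronic energy between the separate, relaxed molecules of the two sides at ωB97M-V/def2-TZVP//B3LYP-D3(BJ)/def2-SVP in the gas phase for the methoxycarbonyloxy member. Beside it goes a reaction energy of -71.4 kcal/mol in electronic energy between the separate, relaxed molecules of the two sides at ωB97M-V/def2-TZVP//B3LYP-D3(BJ)/def2-SVP in the gas phase for the ethoxy member. Then comes a reaction energy of -73.1 kcal/mol in electronic energy between the separate, relaxed molecules of the two sides at ωB97M-V/def2-TZVP//B3LYP-D3(BJ)/def2-SVP in the gas phase for the methoxymethyl member. The column closes with a reaction energy of -72.1 kcal/mol in electronic energy between the separate, relaxed molecules of the two sides at ωB97M-V/def2-TZVP//B3LYP-D3(BJ)/def2-SVP in the gas phase for the ethyl member.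

Does the reaction energy go along with the barrier here?

Among the four members, in every pair that differs in both, the lower barrier in electronic energy above the separated molecules at ωB97M-V/def2-TZVP//B3LYP-D3(BJ)/def2-SVP in the gas phase goes with the lower reaction energy between the separate, relaxed molecules of the two sides; in two further pairs the barrier differs though the reaction energy does not.

Now we go to the saddle point and to the new bond at the carbon that carries the group, C3-C5. On the board we note, in rising order of the length of C3-C5 at the transition state: the ethoxy member, 2.40 Å, and the methoxycarbonyloxy member, 2.41 Å, about the same; the ethyl member, 2.46 Å; the methoxymethyl member, 2.54 Å.

And the C3-C5 distance at the transition state, does it go along with the barrier?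

Among the four members, in three of the four pairs that differ in both, the lower barrier in electronic energy above the separated molecules at ωB97M-V/def2-TZVP//B3LYP-D3(BJ)/def2-SVP in the gas phase goes with the longer C3-C5 distance at the transition state, in the other one with the shorter; in one further pair the barrier differs though that distance does not.

We turn to the other new bond, C2-C1. The optimised structures have a C2-C1 distance of 2.48 Å at the transition state of the methoxycarbonyloxy member and a C2-C1 distance of 2.46 Å at the transition state of the ethoxy member. The pair with carbon on C5 shows a C2-C1 distance of 2.48 Å at the transition state of the methoxymethyl member and a C2-C1 distance of 2.49 Å at the transition state of the ethyl member. Within one member we can set the two distances against each other: C3-C5 at the transition state of the methoxymethyl member, 2.54 Å, is longer than C2-C1, 2.48 Å.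

Distances are one measure; how far has each bond come in its bonding? For that we need a definition, and by bond order is meant the Wiberg bond order in the IAO basis, at B3LYP-D3(BJ)/def2-SVP. As for the place of the saddle point on the path, the transition state is early in all four members. Taking the oxygen pair, on average the two forming bonds stand at 25% of their change in bond order at the transition state of the methoxycarbonyloxy member, and on average the two forming bonds stand at 27% of their change in bond order at the transition state of the ethoxy member. For the pair with carbon on C5, on average the two forming bonds stand at 24% of their change in bond order at the transition state of the methoxymethyl member, and on average the two forming bonds stand at 25% of their change in bond order at the transition state of the ethyl member.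

How evenly do the two bonds change? For the oxygen pair we note a synchronicity of 0.97 at the transition state of the methoxycarbonyloxy member and a synchronicity of 0.96 at the transition state of the ethoxy member. For the other pair we note a synchronicity of 0.97 at the transition state of the methoxymethyl member and a synchronicity of 0.98 at the transition state of the ethyl member.

Let us close in on one member, the ethoxy one, and ask for each new bond separately. There, C3-C5 has covered 28% of the way to its product bond order at the transition state of the ethoxy member, and C2-C1 has covered 26% of the way to its product bond order. Which of the two has come further? At the transition state of the ethoxy member, C3-C5 and C2-C1 are about equally far along.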